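`O=[C:1]1[O:9][CH2:6][C@H:8]1OC(F)(F)F>>O=[C:1]=[O:9].FC(F)(F)O[CH:8]=[CH2:6]`

`O=[C:1]1[O:9][CH2:6][C@@H:8]1c1ncco1>>O=[C:1]=[O:9].c1coc([CH:8]=[CH2:6])n1`

The two reactions drawn here belong to one class: read from left to right, each is a loss of carbon dioxide from a beta-lactone ([2+2] cycloreversion to an alkene).

The single change between the two structures is the group on C8: the trifluoromethoxy member carries a trifluoromethoxy group there, and the oxazol-2-yl member carries an oxazol-2-yl group. Each reactant contains a four-membered ring of C1, O9, C6 and C8. C1 is the carbonyl carbon, bonded to an exocyclic oxygen, to O9 and to C8. C6 is a methylene carbon between O9 and C8. C8 bears one hydrogen and the varied group. In the trifluoromethoxy member, an oxygen links C8 to a carbon with three fluorine atoms. In the oxazol-2-yl member, C8 is bonded to the carbon that lies between the oxygen and the nitrogen of a five-membered oxazole ring. In both reactions, C8-C1 breaks and C6-O9 breaks; these are opposite edges of the four-membered ring. C8-C6 rises to a double bond, and O9-C1 rises to a double bond. The varied group therefore stands directly on a reacting atom, C8, and its own bonds stay as drawn. The products are carbon dioxide, containing C1 and O9, and an alkene of C8 and C6 with the group still on C8.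

At 1.0 kcal/mol or less a gap counts as too close to call; for either member a barrier is the height above the reactant at its lowest located minimum; the geometries come from B3LYP-D3(BJ)/def2-SVP for both levels; the barriers are given in electronic energy, in the gas phase. For the trifluoromethoxy member the barrier at M06-2X/def2-TZVP is 48.6 kcal/mol, for the oxazol-2-yl member it is 41.8 kcal/mol; the gap is 6.8 kcal/mol, and the lower barrier is the oxazol-2-yl member's. The barriers at ωB97M-V/def2-TZVP are 47.6 kcal/mol for the trifluoromethoxy member and 40.8 kcal/mol for the oxazol-2-yl member, a gap of 6.8 kcal/mol with the oxazol-2-yl member as the lower. Going from M06-2X/def2-TZVP to ωB97M-V/def2-TZVP, the barrier of the trifluoromethoxy member moves by -1.0 kcal/mol, that of the oxazol-2-yl member by -1.0 kcal/mol: taken as the oxazol-2-yl member's barrier less the trifluoromethoxy member's, the gap is -6.8 kcal/mol before the change and after, the same to the tenth. Among 196 counted pairs that 106 reactions of the class form, barriers move by 0.6 kcal/mol in the median, gaps by 0.3 kcal/mol, each taken without its sign; in eight of ten pairs the gap moves by 0.5 kcal/mol at most; among the 145 pairs with a called gap at M06-2X/def2-TZVP the order is the same at ωB97M-V/def2-TZVP for 139, the other way round for none and too close to call for 6; this pair is among those counted. Where a further pair of the class comes in, the gap at M06-2X/def2-TZVP carries over to ωB97M-V/def2-TZVP as it is, within 0.5 kcal/mol in eight cases of ten; a single barrier is another matter: its median move, 0.6 kcal/mol, is at least twice the gap's, 0.3 kcal/mol; the 0.5 kcal/mol comes from the spread of the gaps' moves and says nothing of the error of either level. Here the gap moves by 0.0 kcal/mol, which is within the allowance of 0.5 kcal/mol; and the order stands: the lower barrier is the oxazol-2-yl member's at M06-2X/def2-TZVP and at ωB97M-V/def2-TZVP.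

How often such an estimate holds was counted on some computed cases of the class; for further cases it may hold less often.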